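`COC(=O)[C@@]1(CO)C[C@H:9]2[CH:7]=[N:5][C@@H:4]1[N:8]=[N:3]2`

C9-N3 and N8-C4 are the bonds to look at in `COC(=O)[C@@]1(CO)C[C@H:9]2[CH:7]=[N:5][C@@H:4]1[N:8]=[N:3]2>>COC(=O)[C@@]1(CO)C[CH:9]=[CH:7][N:5]=[CH:4]1.[N:3]#[N:8]`. The step drawn here, read from left to right, is a retro-Diels-Alder loss of dinitrogen from the bicyclic adduct of an azine and an alkene. The reactant is a bicyclic molecule with C4 and C9 as its bridgeheads, each carrying one hydrogen. Three bridges of two atoms run between these bridgeheads. In the nitrogen bridge, N3 is attached to C9, N8 is attached to C4, and N3 and N8 share a double bond. In the second bridge, C7 is attached to C9, N5 is attached to C4, and C7, which carries one hydrogen, shares a double bond with N5. The third bridge is a methylene on C9 and a quaternary carbon on C4. That quaternary carbon carries a methyl ester group and a hydroxymethyl group. In the step, C9-N3 breaks and N8-C4 breaks, and N3 and N8 depart as dinitrogen, now joined by a triple bond. The new ring has six members, with N5 as its one nitrogen. C9-C7 rises to a double bond, C4-N5 rises to a double bond, and N5-C7 drops to a single bond. Barriers from the reactant at its lowest located minimum, in electronic energy, in the gas phase, on geometries optimised at B3LYP-D3(BJ)/def2-SVP. +1.6 kcal/mol: by so much this step's barrier moves from M06-2X/def2-TZVP, 10.5 kcal/mol, to ωB97M-V/def2-TZVP, 12.1 kcal/mol. Of its class 376 steps are computed alike: for them that move has a median of +1.3 kcal/mol, and eight of ten lie between +1.2 kcal/mol and +1.5 kcal/mol: this step lies over the upper end of that span. The barrier at ωB97M-V/def2-TZVP of a next step computed alike is estimated by its barrier at M06-2X/def2-TZVP with the class's median added, give or take 0.2 kcal/mol: in the class itself that held for eight of ten or more of the steps. If nothing is added, this step's barrier at M06-2X/def2-TZVP is 1.6 kcal/mol off the one at ωB97M-V/def2-TZVP; once the median is added the distance is 0.3 kcal/mol (the sum: 11.8 kcal/mol): outside the allowance. The 376 steps counted do not include this step.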